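The question is what the step `C[N+:4]([C-:7](c1ccc(Cl)cc1)[CH:8]=[CH2:1])=[CH2:2]>>C[N:4]1[C:7](c2ccc(Cl)cc2)=[CH:8][CH2:1][CH2:2]1` makes of its atoms and which bonds it changes between them. The step drawn here, read from left to right, is a 1,5-electrocyclisation of a C-vinyl azomethine ylide.

In the reactant `[CH2:1]=[CH:8][C-:7](c1ccc(Cl)cc1)[N+:4](=[CH2:2])C`, C7 carries the formal negative charge, and two groups sit on it besides N4: a para-chlorophenyl group and a vinyl group made up of C8 and C1, with C1 as its methylene end. N4 carries the formal positive charge and holds a methyl group, C7 and, by a double bond, C2, which is a second methylene end. This molecule is an open chain: the sequence C2, N4, C7, C8, C1 has C2 and C1 at its two ends, and these two atoms share no bond. The product `C[N:4]1[CH2:2][CH2:1][CH:8]=[C:7]1c1ccc(Cl)cc1` is a neutral molecule with no formal charges, built on a five-membered ring of N4, C7, C8, C1 and C2. In that ring, C1 and C2 are neighbouring methylene groups, and C8 is the one methine carbon. C2-C1 is the new bond, and it closes the ring. No bond is gone. N4-C2 drops to a single bond, C8-C1 drops to a single bond, and C7-C8 rises to a double bond.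

Reaction energies are differences between the reactant and the product, each at its lowest located minimum; one set of geometries, optimised at B3LYP-D3(BJ)/def2-SVP, serves both levels; all energies are electronic energies in the gas phase. From B3LYP-D3(BJ)/def2-SVP to ωB97M-V/def2-TZVP this step's reaction energy goes from -38.5 kcal/mol to -46.6 kcal/mol, a shift of -8.1 kcal/mol. For this class (124 counted steps), the same change of level shifts the reaction energy by -6.4 kcal/mol in the median, by -8.1 kcal/mol to -3.9 kcal/mol in eight of ten; this step is among those counted and lies at the lower end of that span. Given a further step of the class, the class's rule gives its reaction energy at ωB97M-V/def2-TZVP as the one at B3LYP-D3(BJ)/def2-SVP less 6.4 kcal/mol, with a margin of 2.5 kcal/mol, that span's farthest reach from its median; the margin tells how well the one level can stand in for the other in this class, not how accurate either is. Applied to this step, the rule turns -38.5 kcal/mol into -44.9 kcal/mol (less 6.4 kcal/mol); the value computed at ωB97M-V/def2-TZVP is -46.6 kcal/mol, a gap of 1.7 kcal/mol, inside the margin.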